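Three rings build this amide: a benzene ring with bromine opposite its point of attachment, and a cyclohexane and a pyrrolidine that share one spiro carbon. The drawing is `CN1[C@]2(CCCC[C@@H:4]2[N:7]([CH2:6]C(C)C)[C:3]([c:1]2ccc(c[cH:5]2)Br)=[O:2])CCC1`. The benzene ring hangs from the carbonyl carbon C3 through C1, and the moving part is C3-N7. No bond forms or breaks: this is a turn around the carbon-nitrogen bond in a tertiary amide. Besides C3, N7 holds C4, the cyclohexane carbon bonded to the spiro centre, and C6, a methylene leading to an isopropyl group; the pyrrolidine nitrogen carries a methyl group. The energies and geometries were obtained with OrbMol v2, which is a neural network potential.

The forecaster began from the partial double-bond character of C3-N7, reasoning that turning the bond broke the overlap between the nitrogen lone pair and the carbonyl. The bromophenyl ring, already twisted out of the amide plane, seemed to add little stabilisation to either planar form, and the forecaster took a simple tertiary benzamide in the gas phase as the baseline. The crowding at N7 then argued for a somewhat lower barrier, as the strain in the planar minimum ought to ease at the saddle, where the nitrogen pyramidalised and its substituents splayed away from the carbonyl plane. The start looked the better arrangement, with bulky C4 beside the small O2 and the slimmer C6 facing the ring. The end pushed C4 and its spiro neighbour against the ring, yet further ring twisting promised relief, and the forecaster placed it only moderately above the start. At the saddle, the lost resonance and some steric pressure were taken to stretch C3-N7 almost to a single bond.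

The potential stands in for ωB97M-V with def2-TZVPD. C4 and C6 trade places: C4 is on the side of O2 in the starting form, C6 in the final form. Gas-phase electronic energy is meant, measured from the starting form, if nothing else is said. The path passes through a saddle point 7.2 kcal/mol above the start in electronic energy. The barrier is that of one initial conformer. For the barrier in electronic energy the forecast was 14.0 kcal/mol, 6.8 kcal/mol too high. The same step carries a barrier of 6.9 kcal/mol in free energy at 298 K, low modes after Grimme. Counted from the start, the final form is 1.8 kcal/mol lower in electronic energy. The forecast of 2.0 kcal/mol for the end minus the start in electronic energy was 3.8 kcal/mol too high. The free energy of the step at 298 K comes to -1.4 kcal/mol. The final form faces a return barrier of 9.0 kcal/mol in electronic energy. C3-N7 passes from 1.36 Å through 1.43 Å at the top of the barrier to 1.38 Å. The guess for the axis at the saddle point, 1.45 Å, turned out 0.02 Å too long. The angle sum at N7 moves from 359° through about 335° at the top of the barrier to 347°. C3-O2 goes from 1.22 Å through 1.21 Å at the top of the barrier to 1.22 Å. The dihedral angle O2-C3-N7-C6 reads 74° at the top of the barrier, against about 180° in the starting form and about 5° in the final form. The torsion O2-C3-N7-C4 is about 15° in the starting form, -55° at the top of the barrier and about -135° in the final form. At the top of the barrier C4 and C6 straddle the carbonyl plane and lean toward O2. A turn about C3-C1 comes with the motion; the twist about C3-C1 (zero when flat) reads about 25° at the top of the barrier, against about 60° in the starting form and about 45° in the final form. Just one of the two paths over the top was followed.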